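Which atoms make up the ring in which the bonds change? The step as drawn is `C/[C:8](=[CH:6]\O)[CH:4](C)[OH:3]>>C/[C:8]([CH:6](O)[OH:3])=[CH:4]\C`. A carbon-oxygen bond forms, a carbon-oxygen bond breaks, a carbon-carbon single bond becomes a double bond and a carbon-carbon double bond becomes a single bond: this step and the other members of its class, steps that start from one molecule, taken from two public data sets and computed anew, share this pattern of bonds. Of a structure only the changing bonds, and which of them have an atom in common, decide on membership; 10 non-hydrogen atoms is the largest member's size.

At the saddle point the reacting atoms form a ring of four atoms: C6, O3, C4 and C8, with C8 joined to C6 to close the round.

What is the reactant? It is an open chain of four carbons with a methyl branch on C8, and it carries two hydroxyl groups. C8 has a double bond to C6. C6 bears one hydrogen and one hydroxyl group, and this end of the molecule is an enol. C4 is joined to C8 by a single bond and bears one hydrogen, a methyl group and the hydroxyl oxygen O3.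

How do the two sides of the reaction relate? Reactant and product are isomers, each with five carbons and two oxygens, and neither carries a formal charge.

Which bonds change? C6-O3 forms and C4-O3 breaks. C8-C6 drops to a single bond, and C4-C8 rises to a double bond.

What is new in the product? C6 now bears two hydroxyl groups beside its hydrogen, a geminal diol, and the new double bond runs between C8 and C4, where C4 now bears only its hydrogen and its methyl group.

One level throughout, B3LYP-D3(BJ)/def2-SVP, geometries and harmonic frequencies included; 298.15 K, an ideal gas at 1 atm; in this class one molecule passes through the saddle point; each barrier is taken from the minimum at the reactant end of the path. Zero-point energy, thermal enthalpy and entropy all change on the way up; the first two changes, and minus the temperature times the third, make the electronic barrier a free energy of activation. -2.7 kcal/mol: that is the correction of this step, whose barrier is 60.7 kcal/mol in electronic energy and 58.0 kcal/mol in free energy. A lone molecule gives up neither its translation nor much of its rotation on the way up, so the entropy term stays small: -0.2 kcal/mol. 284 steps of the class are counted: their median correction is -2.2 kcal/mol, and four of five run from -3.3 kcal/mol to -0.7 kcal/mol; this step's correction lies inside that range. To estimate a further step of this class, take 2.2 kcal/mol off its electronic barrier and expect to be within 1.5 kcal/mol, as for at least four in five counted steps. What the median correction gives here, 58.5 kcal/mol, misses the computed 58.0 kcal/mol by 0.5 kcal/mol: inside the margin.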